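Start with what hangs on the reacting atoms in `Cl[C:2]#[N+:3][O-:4].COc1ccc(C[C:8]#[CH:7])cc1>>COc1ccc(C[c:8]2[o:4][n:3][c:2](Cl)[cH:7]2)cc1`. C2 carries a chlorine and is triple-bonded to N3, which bears O4. C7 is the open end of the alkyne with its hydrogen, and C8 carries a methylene group leading to a para-methoxyphenyl ring. As drawn, from left to right, this step is a 1,3-dipolar cycloaddition of a nitrile oxide to an alkyne. Two bonds must form, C2-C7 and O4-C8.

The forecaster reasoned that the chlorine would draw electron density from the dipole and tighten its orbital match with the alkyne. From the structures the barrier should then sit somewhat below that of a plain nitrile oxide adding to a terminal alkyne. The forecaster argued that the cost of bending the alkyne at both carbons would be repaid by the ring formed. Trading two pi bonds for two sigma bonds and a five-membered ring should also make the reaction exothermic.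

Now for real figures. What follows is electronic energy at ωB97M-V/def2-TZVP on geometries from B3LYP-D3(BJ)/def2-SVP in the gas phase wherever nothing else is named, with each barrier counted from the separated molecules. The calculation finds a 9.8 kcal/mol barrier in electronic energy above the separated molecules at ωB97M-V/def2-TZVP//B3LYP-D3(BJ)/def2-SVP in the gas phase. At the transition state the reacting atoms form a ring of five atoms. On the height of the climb, the blind forecast of 12.0 kcal/mol for the barrier in electronic energy above the separated molecules at ωB97M-V/def2-TZVP//B3LYP-D3(BJ)/def2-SVP in the gas phase came out 2.2 kcal/mol too high.

That figure is one of several for the same saddle point. Zero-point energy comes next, with a 10.3 kcal/mol barrier in electronic energy with zero-point energy above the separated molecules at ωB97M-V/def2-TZVP//B3LYP-D3(BJ)/def2-SVP in the gas phase. Enthalpy brings a 9.6 kcal/mol barrier in enthalpy above the separated molecules at ωB97M-V/def2-TZVP//B3LYP-D3(BJ)/def2-SVP in the gas phase. Next is the quantity that fixes the rate at a given temperature: the cost of reaching the transition state once heat and entropy are both counted. The harmonic treatment gives a 22.1 kcal/mol barrier in free energy (harmonic, 1 atm) above the separated molecules at ωB97M-V/def2-TZVP//B3LYP-D3(BJ)/def2-SVP in the gas phase. Handling the low modes after Grimme gives a 22.4 kcal/mol barrier in free energy (low modes after Grimme, 1 atm) above the separated molecules at ωB97M-V/def2-TZVP//B3LYP-D3(BJ)/def2-SVP in the gas phase. The standard state comes last, with a 20.2 kcal/mol barrier in free energy (harmonic, 1 M) above the separated molecules at ωB97M-V/def2-TZVP//B3LYP-D3(BJ)/def2-SVP in the gas phase and a 20.5 kcal/mol barrier in free energy (low modes after Grimme, 1 M) above the separated molecules at ωB97M-V/def2-TZVP//B3LYP-D3(BJ)/def2-SVP in the gas phase.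

Then there is the question of where the count begins. The two molecules also form a complex at the reactant end of the path, and that minimum is a zero of its own. From it the calculation has a 16.4 kcal/mol barrier in electronic energy above the complex of the two partners at ωB97M-V/def2-TZVP//B3LYP-D3(BJ)/def2-SVP in the gas phase. The free-energy counterpart is a 16.7 kcal/mol barrier in free energy (low modes after Grimme, 1 atm) above the complex of the two partners at ωB97M-V/def2-TZVP//B3LYP-D3(BJ)/def2-SVP in the gas phase. Counted from the complex of the two partners the barrier in electronic energy at B3LYP-D3(BJ)/def2-SVP in the gas phase is 8.6 kcal/mol higher than counted from the separated molecules. One caution: in a basis of this size each partner borrows the other's basis functions once the two are close, which lowers the complex and the transition state by a few kcal/mol against the separated molecules (basis-set superposition).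

That leaves where the step leads. The geometry method has a reaction energy in electronic energy between the minima at the two ends of the path at B3LYP-D3(BJ)/def2-SVP in the gas phase that comes to -85.3 kcal/mol. The path ends with a reaction energy in electronic energy between the minima at the two ends of the path at ωB97M-V/def2-TZVP//B3LYP-D3(BJ)/def2-SVP in the gas phase that comes to -91.6 kcal/mol. The relaxed molecules show a reaction energy in electronic energy between the separate, relaxed molecules of the two sides at ωB97M-V/def2-TZVP//B3LYP-D3(BJ)/def2-SVP in the gas phase that comes to -98.2 kcal/mol. The blind forecast of -65.0 kcal/mol for the reaction energy in electronic energy between the separate, relaxed molecules of the two sides at ωB97M-V/def2-TZVP//B3LYP-D3(BJ)/def2-SVP in the gas phase came out 33.2 kcal/mol too high.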